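Two molecules, and I read the groups before anything else. `O[CH:4]=[O:5]` is the acid: C4 bears a hydroxyl group, a hydrogen and a double bond to O5. `C[CH:8]([OH:6])[CH:3](C)C` is the alcohol. Its C8 bears the hydroxyl group O6-H6, one methyl group and C3, and C3 bears two methyl groups of its own. `CC(C)[CH:8]([OH:6])[CH3:2]` is that same alcohol, with the methyl group on C8 labelled C2. C8 has two carbon neighbours, and I see the fork at once: either one can leave C8 for C4.

In channel 1 the carbon that changes partners is C3. I write it out: `O[CH:4]=[O:5].C[CH:8]([OH:6])[CH:3](C)C>>C[CH:8]=[O:6].C[CH:3](C)[CH:4](O)[OH:5]`. C4-C3 forms and O5-H6 forms. C3-C8 breaks and H6-O6 breaks. C8-O6 rises to a double bond, and C4-O5 drops to a single bond. The products are `CC=O` and `CC(C)C(O)O`.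

Channel 2 gives that role to C2: `O[CH:4]=[O:5].CC(C)[CH:8]([OH:6])[CH3:2]>>CC(C)[CH:8]=[O:6].O[CH:4]([OH:5])[CH3:2]`. C4-C2 forms and C2-C8 breaks. O5-H6 forms and H6-O6 breaks here too. C8-O6 rises to a double bond and C4-O5 drops to a single bond, just as in channel 1. The products are `CC(C)C=O` and `CC(O)O`. Each channel has two bonds that form and two that break. The reacting atoms form a ring of six atoms at each transition state. I commit to that reading.

What should one expect from the structures alone? The forecaster reasoned that the carbon between C8 and C4 would be electron-poor at the transition state. It reasoned that alkyl groups on that carbon would support it. It thought that a bare methyl carbon could offer no such support. The forecaster expected the branched group on C3 to loosen from C8 more readily and to attach to C4 more readily. It judged that a methyl would be the poorest group to move. The forecaster expected that channel 1 would have the lower barrier.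

The energies are the RGD1 data set's own, at B3LYP-D3/TZVP; the set assigned each saddle point to its reaction with a trained classifier and reports no path followed from any of them at a DFT level; bond orders and charges are ours, at B3LYP-D3(BJ)/def2-SVP on the data set's geometries. Unless something else is named, an energy here is an electronic energy at B3LYP-D3/TZVP in the gas phase, and a barrier is counted from the separate reactants, each as the data set optimised it on its own. On the two barriers: the blind forecast that channel 1 would have the lower barrier does not hold: the barrier in electronic energy at B3LYP-D3/TZVP in the gas phase (above the separate reactants, each as the data set optimised it on its own) on channel 1, 66.3 kcal/mol, and that on channel 2, 65.6 kcal/mol, are about the same.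

No winner is named among these channels: the data set holds further channels from this reactant that are not told here. For my notes, the barrier in electronic energy at B3LYP-D3/TZVP in the gas phase (above the separate reactants, each as the data set optimised it on its own) of channel 2 and that of channel 1 lie 0.7 kcal/mol apart, which counts as about the same.

I turn from the energies to the geometry of the two saddle points. I need one scale for them. By bond order is meant the Wiberg bond order in the IAO basis, at B3LYP-D3(BJ)/def2-SVP on the data set's geometries.

I take channel 1. Its saddle point shows C4-C3 at 2.18 Å and O5-H6 at 1.34 Å and C3-C8 at 2.37 Å and H6-O6 at 1.09 Å at the transition state of channel 1. On the two carbon-carbon bonds: C4-C3 has made 44% of its change in bond order, and C3-C8 has made 64% of its change in bond order. Now the bonds to H6: at the transition state of channel 1, C3-C8 is further along than O5-H6, and at the transition state of channel 1, C3-C8 is further along than H6-O6.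

I do the same for channel 2. Its saddle point has C4-C2 at 2.16 Å and O5-H6 at 1.30 Å and C2-C8 at 2.38 Å and H6-O6 at 1.11 Å at the transition state of channel 2. The carbon-carbon bonds stand like this: C4-C2 has made 44% of its change in bond order, and C2-C8 has made 65% of its change in bond order. C2-C8 is further along than C4-C2 at the transition state of channel 2. Around H6, C2-C8 is further along than O5-H6 at the transition state of channel 2, and at the transition state of channel 2, C2-C8 is further along than H6-O6.

Now I set the two side by side. The two channels are about the same in the H6-O6 distance, the share of its change in bond order that O5-H6 has made and the share of its change in bond order that H6-O6 has made, all at the transition state. Next I ask about O5-H6 itself: O5-H6 at the transition state of channel 1, 1.34 Å, is longer than that bond at the transition state of channel 2, 1.30 Å. Where does each saddle point sit between its reactants and its products? The transition state is central in both channels.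

I close with the product side. The reaction energy in electronic energy at B3LYP-D3/TZVP in the gas phase (between the molecules of the two sides, each as the data set optimised it on its own) on channel 2, 9.5 kcal/mol, is higher than that on channel 1, 5.7 kcal/mol.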